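You ask: how high is the barrier for this step, and what does "the barrier" mean when several numbers can be quoted for it?

Start with the drawing: `O=[N+]([O-])c1ccc([C:7]2=[CH:9][C@@H:4]3[CH:8]=[CH:3][C@H:6]2[C:11](=O)[O:1]3)cc1>>O=[C:11]=[O:1].O=[N+]([O-])c1ccc(-[c:7]2[cH:6][cH:3][cH:8][cH:4][cH:9]2)cc1`. In the reactant, C4 carries the ring oxygen O1, and C6 carries the carbonyl carbon C11. The lactone bridge spans these two atoms. C7, right next to C6, bears the nitrophenyl group, and C9 links C7 to C4. The carbon ring as drawn has six members and two double bonds, C3-C8 and C7-C9. C6-C11 and C4-O1 break, the bridge leaves as carbon dioxide, and the carbon ring ends up as a benzene ring.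

As drawn, from left to right, this step is a retro-Diels-Alder loss of carbon dioxide from the bicyclic adduct of a 2-pyrone and an alkyne.

From the structures one would expect the step to release energy, because a benzene ring would form and a very stable molecule would leave. The forecaster reasoned that breaking the two bonds should cost energy, and that stabilization of the forming ring should already help at the saddle point.

Now for a number. Unless something else is named, an energy here is an electronic energy at ωB97M-V/def2-TZVP on geometries from B3LYP-D3(BJ)/def2-SVP in the gas phase, and a barrier is counted from the reactant at its lowest located minimum. Here the step has a barrier of 19.7 kcal/mol in electronic energy above the reactant at its lowest located minimum at ωB97M-V/def2-TZVP//B3LYP-D3(BJ)/def2-SVP in the gas phase. On that climb, the blind forecast of 26.0 kcal/mol for the barrier in electronic energy above the reactant at its lowest located minimum at ωB97M-V/def2-TZVP//B3LYP-D3(BJ)/def2-SVP in the gas phase was 6.3 kcal/mol too high.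

That figure is a bare electronic energy, so let us go through the other kinds one at a time. Adding the vibrational ground state, the saddle point stands at a barrier of 18.0 kcal/mol in electronic energy with zero-point energy above the reactant at its lowest located minimum at ωB97M-V/def2-TZVP//B3LYP-D3(BJ)/def2-SVP in the gas phase. Enthalpy comes next, with a barrier of 18.1 kcal/mol in enthalpy above the reactant at its lowest located minimum at ωB97M-V/def2-TZVP//B3LYP-D3(BJ)/def2-SVP in the gas phase. Free energy brings a barrier of 17.7 kcal/mol in free energy (harmonic, 1 atm) above the reactant at its lowest located minimum at ωB97M-V/def2-TZVP//B3LYP-D3(BJ)/def2-SVP in the gas phase.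

The treatment of low modes after Grimme gives each vibration an entropy between that of a harmonic oscillator and that of a free rotor, the softer the vibration, the closer to the rotor, while zero-point energy and enthalpy stay harmonic. That treatment gives a barrier of 17.8 kcal/mol in free energy (low modes after Grimme, 1 atm) above the reactant at its lowest located minimum at ωB97M-V/def2-TZVP//B3LYP-D3(BJ)/def2-SVP in the gas phase. Then comes the standard state, where the harmonic treatment gives a barrier of 17.7 kcal/mol in free energy (harmonic, 1 M) above the reactant at its lowest located minimum at ωB97M-V/def2-TZVP//B3LYP-D3(BJ)/def2-SVP in the gas phase.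

Now keep the geometries and change the method. With the saddle point and the minima on both sides kept as optimised at B3LYP-D3(BJ)/def2-SVP, the barrier in electronic energy above the reactant at its lowest located minimum in the gas phase comes to 14.7 kcal/mol at B3LYP-D3(BJ)/def2-SVP, 14.4 kcal/mol at B3LYP/6-31G(d), 18.4 kcal/mol at PBE0-D3(BJ)/def2-SVP, 17.2 kcal/mol at PBE0-D3(BJ)/def2-TZVP and 19.7 kcal/mol at ωB97M-V/def2-TZVP.

The medium comes last. Going from the gas phase to a conductor-like polarizable continuum model of acetonitrile at B3LYP-D3(BJ)/def2-SVP, in electronic energy, lowers the barrier, counted from the reactant at its lowest located minimum, by 1.5 kcal/mol.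

Where does the step lead? The step shows a -48.5 kcal/mol reaction energy in electronic energy between the minima at the two ends of the path at ωB97M-V/def2-TZVP//B3LYP-D3(BJ)/def2-SVP in the gas phase. The step ends with a -44.4 kcal/mol reaction energy in electronic energy between the separate, relaxed molecules of the two sides at ωB97M-V/def2-TZVP//B3LYP-D3(BJ)/def2-SVP in the gas phase. The blind forecast of -38.0 kcal/mol for the reaction energy in electronic energy between the separate, relaxed molecules of the two sides at ωB97M-V/def2-TZVP//B3LYP-D3(BJ)/def2-SVP in the gas phase was 6.4 kcal/mol too high.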